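`CC(C)(C)[N+:3]([B-:5](Cl)(Cl)[CH2:6][CH:8]=[CH2:1])=[CH2:2]>>CC(C)(C)[N:3]([B:5](Cl)Cl)[CH2:2][CH2:1][CH:8]=[CH2:6]`

`COC[N+:3]([B-:5](Cl)(Cl)[CH2:6][CH:8]=[CH2:1])=[CH2:2]>>COC[N:3]([B:5](Cl)Cl)[CH2:2][CH2:1][CH:8]=[CH2:6]`

Each of the two reactions drawn here, read from left to right, is a transfer of the allyl group from boron to the imine carbon within the adduct of an allylborane with an imine, over a ring of six, giving an aminoborane.

Common to the tert-butyl member and the methoxymethyl member is the whole reacting framework. Boron atom B5 carries two chlorine atoms and an allyl chain, attached through C6 and running on through C8 to the terminal carbon C1. B5 is also bonded to N3, and N3 is doubly bonded to the methylene carbon C2. As drawn, B5 bears a formal negative charge and N3 a formal positive one. In both reactions C1-C2 forms and C6-B5 breaks in the same step. The atoms B5, N3, C2, C1, C8 and C6 make up the ring of six. Within that ring, C8-C6 rises to a double bond, C1-C8 drops to a single bond, and N3-C2 drops to a single bond.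

The one group that differs is the third substituent on N3: a tert-butyl group in the tert-butyl member and, in the methoxymethyl member, a methylene carbon linked through oxygen to a methyl group. This group stands outside the ring, on N3, a ring atom next to both C2 and B5. Each product is a neutral aminoborane: N3 carries B5 with its two chlorine atoms, the group just named, and a four-carbon chain running from C2 through C1 and C8 to a terminal double bond at C6.

All barriers here are electronic energies in the gas phase; the two barriers have the same kind of zero: the reactant at its lowest located minimum; which barrier is the lower is said only for gaps over 1.0 kcal/mol; both levels use one set of geometries, optimised at B3LYP-D3(BJ)/def2-SVP.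

For the tert-butyl member the barrier at B3LYP/def2-SVP is 8.9 kcal/mol, for the methoxymethyl member it is 6.3 kcal/mol: the methoxymethyl member has the lower barrier, by 2.6 kcal/mol.

The barriers at B3LYP-D3(BJ)/def2-SVP are 7.9 kcal/mol for the tert-butyl member and 5.2 kcal/mol for the methoxymethyl member; the methoxymethyl member's is the lower by 2.7 kcal/mol.

The tert-butyl member's barrier moves by -1.0 kcal/mol from B3LYP/def2-SVP to B3LYP-D3(BJ)/def2-SVP, the methoxymethyl member's by -1.1 kcal/mol; with its sign, as the methoxymethyl member's barrier less the tert-butyl member's, the gap reads -2.6 kcal/mol and then -2.7 kcal/mol: a move of 0.1 kcal/mol.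

For the 101 pairs counted in this class, which 97 reactions make up, the median size of a barrier's move is 1.5 kcal/mol, that of a gap's move 0.3 kcal/mol; 1.1 kcal/mol or less is the move of eight gaps in ten; among the 73 pairs with a called gap at B3LYP/def2-SVP the order is the same at B3LYP-D3(BJ)/def2-SVP for 64, the other way round for none and too close to call for 9; this pair is one of those counted.

When a further pair of the class is taken up, the gap at B3LYP/def2-SVP stands for the gap at B3LYP-D3(BJ)/def2-SVP, give or take 1.1 kcal/mol in eight cases of ten; a single barrier is another matter: its median move, 1.5 kcal/mol, is at least twice the gap's, 0.3 kcal/mol; what is counted is what the change of level does to a pair's gap, not the error of either level.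

This pair's gap moves by 0.1 kcal/mol, within the allowance of 1.1 kcal/mol; the order of the two holds, with the methoxymethyl member the lower at B3LYP/def2-SVP as at B3LYP-D3(BJ)/def2-SVP.

How often such an estimate holds was counted on some computed cases of the class; for further cases it may hold less often.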